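I read the structures before anything else. The amino member is `N[C:3](=O)[C:7](=O)/[C:5](N)=[CH:4]/N`, the methyl member is `C/[C:5]([C:7](=O)[C:3](N)=O)=[CH:4]\N`. In both, C7 is a ketone carbon. It is bonded to the amide carbon C3 on one side and to C5 on the other. C5 is double-bonded to C4, and C4 bears a hydrogen and an amino group. I note the one thing that varies: the group on C5, amino in one case, methyl in the other.

Now the products, `N[C:3](=O)[CH:4](N)[C:5](N)=[C:7]=O` and `C[C:5](=[C:7]=O)[CH:4](N)[C:3](N)=O`. C3 is attached to C4 there. I commit to the bond list. C3-C4 forms. C7-C3 breaks. C7-C5 rises to a double bond. C5-C4 drops to a single bond. The four reacting atoms C3, C4, C5 and C7 form a four-membered ring at the saddle point. Where does the varied group sit? On C5, an atom of that ring. C5 takes no part in the forming or the breaking bond. It is the neighbour of both C4 and C7.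

What would one expect from this alone? The forecaster reasoned that C4 attacks C3 as a nucleophile, which is probably mistaken, since C4 is the β carbon of an enone, normally the electrophilic end of the alkene. It reasoned that an amino group on C5 would push electron density toward C4 and should sharpen that supposed attack. The forecaster thought that methyl would do next to nothing either way. It also expected the amino nitrogen to stabilise the forming ketene unit (mistakenly, since an amino substituent destabilises a ketene), and it thought that some of this supposed stabilisation would be felt at the saddle point. The forecaster judged that the amino group would stabilise the reactant as well, and that this would take back part of the assumed gain. Size was thought to decide nothing.

I need energies now, and a convention for them: what follows is electronic energy at B3LYP-D3/TZVP in the gas phase wherever nothing else is named, with each barrier counted from the reactant as the data set optimised it on its own. The energies are the RGD1 data set's own, at B3LYP-D3/TZVP; the set assigned each saddle point to its reaction with a trained classifier and reports no path followed from any of them at a DFT level; bond orders and charges are ours, at B3LYP-D3(BJ)/def2-SVP on the data set's geometries.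

On the two members side by side, the calculation gives this result: the barrier in electronic energy at B3LYP-D3/TZVP in the gas phase (above the reactant as the data set optimised it on its own) of the amino member lies 3.8 kcal/mol above that of the methyl member. On which member comes out where: the blind forecast that the amino member would have the lower barrier does not hold: the barrier in electronic energy at B3LYP-D3/TZVP in the gas phase (above the reactant as the data set optimised it on its own) for the methyl member, 66.9 kcal/mol, is lower than that for the amino member, 70.7 kcal/mol. On the size of the gap: the blind forecast of 3.0 kcal/mol for the gap by which the amino member would lie below the other, both barriers taken in electronic energy at B3LYP-D3/TZVP in the gas phase (above the reactant as the data set optimised it on its own), came out 6.8 kcal/mol too large.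

Next I look at where each step finishes. The calculation finds that the reaction energy in electronic energy at B3LYP-D3/TZVP in the gas phase (between the molecules of the two sides, each as the data set optimised it on its own) for the methyl member, 17.5 kcal/mol, is lower than that for the amino member, 23.6 kcal/mol.

Now the two saddle points themselves. A word on definitions comes in here: the charges are IAO charges and the bond orders are of Wiberg's kind, in the IAO basis, at B3LYP-D3(BJ)/def2-SVP on the data set's geometries. On position, the calculation finds that the transition state is central in both members. I check the quantities on the forming and breaking bonds and on their atoms, and the calculation finds that the two members are about the same in the mean share of their change in bond order that the two forming and breaking bonds have made, the charge on C3, the charge on C7 and the synchronicity, all at the transition state.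

That leaves C4, the atom next to the varied group. The calculation finds that the charge on C4 at the transition state of the methyl member, 0.09 e, is more positive than that at the transition state of the amino member, 0.03 e.

Does the charge on C4 go along with the barrier here?

In this pair the lower barrier in electronic energy at B3LYP-D3/TZVP in the gas phase goes with the more positive charge on C4 at the transition state.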